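What could the forecaster see? It had the structures, the bonds that change, the level and the medium. What could it not see? It had no number from the calculation: no energy, no length, no bond order. I start where it started, with the drawing.

Here is the step as drawn: `COC[N:4]=[N+:7]=[N-:3].CO[C:1](C)=[CH2:5]>>COC[N:4]1[N:7]=[N:3][C@:1](C)(OC)[CH2:5]1`.

As drawn, from left to right, this step is a 1,3-dipolar cycloaddition of an azide to an alkene.

Partner A is `COC[N:4]=[N+:7]=[N-:3]`, which bears N3, N4 and N7, and partner B is `[CH2:5]=[C:1](C)OC`, which bears C1 and C5.

I read the labels one at a time. The azide is a chain of three nitrogens. N4 carries the methoxymethyl group. N7 sits in the middle and bears the formal plus. N3 is the free end and bears the formal minus. In partner B, C5 is the methylene end of the double bond. C1 carries a methyl group and a methoxy group.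

Now the changes. N4-C5 forms. N3-C1 forms. Those two new bonds close a five-membered ring of N4, N7, N3, C1 and C5. C5-C1 drops to a single bond, and so does N4-N7. The product has no formal charges left. C1 ends up with four neighbours: N3, C5, the methyl carbon and the methoxy oxygen. I am sure of that reading, and I move on.

Now to what the forecaster made of this. It reasoned that partner B would donate from its double bond into an empty orbital of partner A. The forecaster argued that the methoxy group on C1 would polarise that double bond. It reasoned that C5 would be the nucleophilic end and that C1 could carry positive charge. The forecaster expected N4-C5 to be the tighter of the two new contacts at the saddle point. It thought that the methyl and methoxy groups on C1 would keep N3-C1 long.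

For the height, the forecaster judged that partner A would have to bend appreciably. It reasoned that two molecules would lose freedom of motion on joining. It assumed that partner B would be no especially strong donor. The forecaster concluded that the climb would be slow. For the look of the saddle point, it pictured partner A already bent and partner B somewhat pyramidal. It concluded that the saddle point would sit around the middle of the path.

I leave the forecast and go to the calculation. I want the shape of the path. Does anything sit between the separate partners and the product?

The path runs in one stage.

How high is the saddle point? I need a setting for that. The setting, unless another is named: free energy (low modes after Grimme, 1 atm), ωB97M-V/def2-TZVP//B3LYP-D3(BJ)/def2-SVP, the gas phase, with a barrier measured from the separated molecules.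

I begin with the electronic climb, where the calculation has an 18.8 kcal/mol barrier at B3LYP-D3(BJ)/def2-SVP in the gas phase, in electronic energy, above the separated molecules. Next comes the free-energy climb, level by level. On the geometries optimised at B3LYP-D3(BJ)/def2-SVP, the saddle point's and those of the minima on both sides, the barrier in free energy (low modes after Grimme, 1 atm) above the separated molecules in the gas phase comes to 33.4 kcal/mol at B3LYP-D3(BJ)/def2-SVP, 32.2 kcal/mol at B3LYP-D3(BJ)/6-31G(d), 33.9 kcal/mol at PBE0-D3(BJ)/def2-SVP, 38.3 kcal/mol at PBE0-D3(BJ)/def2-TZVP and 40.9 kcal/mol at ωB97M-V/def2-TZVP. The blind forecast of 29.0 kcal/mol for the barrier in free energy (low modes after Grimme, 1 atm) above the separated molecules at ωB97M-V/def2-TZVP//B3LYP-D3(BJ)/def2-SVP in the gas phase proved 11.9 kcal/mol too low.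

What does each partner pay in distortion? The electronic distortion energy of partner A at B3LYP-D3(BJ)/def2-SVP in the gas phase, 23.4 kcal/mol, is larger than that of partner B, 13.2 kcal/mol. Against that stands an electronic interaction energy of -17.7 kcal/mol between the two distorted partners at the transition state at B3LYP-D3(BJ)/def2-SVP in the gas phase. For the step as a whole, the calculation finds a -11.5 kcal/mol reaction energy at ωB97M-V/def2-TZVP//B3LYP-D3(BJ)/def2-SVP in the gas phase, in free energy (low modes after Grimme, 1 atm), between the separate, relaxed molecules of the two sides.

I turn to the geometry of the saddle point and take the new bonds one at a time. The optimised structure has N4-C5 at 2.12 Å at the transition state. The forecast of 2.12 Å for N4-C5 proved exactly right, which counts as a hit. The other new bond comes out as N3-C1 at 2.21 Å. The forecast of 2.42 Å for N3-C1 proved 0.21 Å too long. For scale, the product ring has N4-C5 at 1.46 Å at the product end of the path and N3-C1 at 1.50 Å.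

Last comes the bonding itself. By bond order is meant the Wiberg bond order in the IAO basis, by charge the IAO charge, at B3LYP-D3(BJ)/def2-SVP. The saddle point has an N4-C5 bond order of 0.35 at the transition state and an N3-C1 bond order of 0.31. Inside the partners, the calculation has an N4-N7 bond order of 1.40, a C5-C1 bond order of 1.48 and an N7-N3 bond order of 2.09. Now I measure the way covered. N4-C5 has covered 36% of the way to its product bond order, and N3-C1 has covered 33% of the way to its product bond order. The two forming bonds have made 34% of their change in bond order on average. The blind forecast that the transition state would be central does not hold: the saddle point is early.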